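Which groups sit on or next to the reacting atoms of `Fc1ccccc1[C:3]#[N+:1][S-:8].CO[C:5]#[C:4]C>>CO[c:5]1[c:3](-c2ccccc2F)[n:1][s:8][c:4]1C`? One partner is a linear chain of three atoms. C3 carries a phenyl ring with a fluorine on the ring carbon next to the point of attachment, C3 is triply bonded to N1, and N1 carries S8 at the end of the chain. N1 bears a formal positive charge and S8 a formal negative charge. The other partner has C5 and C4 as the two carbons of a triple bond. C5 carries a methoxy group through its oxygen, and C4 carries a methyl group.

What does the drawing say about the ring that results? The product is a neutral five-membered ring of three carbons, one nitrogen and one sulfur. Going round it from the sulfur, the atoms are S8, N1, C3, C5 and C4, and C4 is bonded back to S8.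

Which bonds are new? Two bonds form in this step: C3-C5 and S8-C4. No bond breaks on the drawing. The formal charges on N1 and S8 are gone from the product.

Which way round do the partners join? The fluorophenyl group and the methoxy group end on neighbouring ring carbons, C3 and C5. The methyl group ends on C4, the ring carbon bonded to sulfur. Each of the three groups keeps the atom it started on.

What becomes of the two triple bonds? C3-N1 and C5-C4 are triple as drawn in the reactants, and both are ring bonds as drawn in the product.

What does it cost to reach the saddle point of this step?

Energies are electronic, at B3LYP-D3(BJ)/def2-SVP; the barrier is counted from the complex of the two partners; each number in a solvent rests on single points at the gas-phase geometries and is set against the gas phase; 0.5 kcal/mol or less counts as about the same. The calculation finds a barrier of 18.2 kcal/mol in the gas phase. In the conductor-like model acetonitrile raises the barrier by 1.6 kcal/mol and toluene raises it by 0.9 kcal/mol. In SMD acetonitrile raises the barrier by 1.9 kcal/mol and toluene raises it by 1.1 kcal/mol. Which of the two continuum models is used, the conductor-like one or SMD, moves the barrier by no more than 0.5 kcal/mol for either solvent. By charge is meant the IAO charge.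

The labelled atoms are C3, the carbon bearing the fluorophenyl ring, N1 and S8 of the same partner, and C5 and C4, the triply bonded carbons bearing the methoxy and methyl groups: C3-C5 and S8-C4 form at them, and C3-N1 and C5-C4 change from triple bonds to ring bonds. The labelled atoms bear about as much charge, whatever its sign, at the transition state as at the reactant end of the path. In every 100 steps computed alike whose labelled atoms bear about as much charge, signs aside, at the transition state, acetonitrile in the conductor-like model lowers the barrier in 46, raises it in 18 and leaves it about the same in 36: this step belongs to the 18 with the higher barrier; in SMD acetonitrile raises this step's barrier.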